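The hydrogen member: `[CH:6]#[N+:3][CH2-:7].N#CC[CH:4]=[CH2:5]>>N#CC[C@H:4]1[CH:6]=[N:3][CH2:7][CH2:5]1`. The methyl member: `C[C:6]#[N+:3][CH2-:7].N#CC[CH:4]=[CH2:5]>>C[C:6]1=[N:3][CH2:7][CH2:5][C@@H:4]1CC#N`. Taken from left to right as drawn, each of the two reactions is a 1,3-dipolar cycloaddition of a nitrile ylide to an alkene.

Both members share one alkene on the left-hand side, with the double bond C4-C5 and a cyanomethyl chain on C4. Its partner is a nitrile ylide in which C6 is triple-bonded to N3; N3 bears the formal positive charge and the methylene carbon C7 the formal negative one. The right-hand side of each member is a single uncharged five-membered ring of C4, C6, N3, C7 and C5. Two bonds are new there: C6-C4 and C7-C5. C4-C5 drops to a single bond, and the carbon-nitrogen triple bond at C6 appears as a double bond. No pair of bonded atoms is parted. The one changed group sits directly on C6, an atom whose bonds change, on both sides: a hydrogen atom in the hydrogen member, a methyl group in the methyl member.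

Right-hand side less left-hand side, taken between the separate, relaxed molecules of the two sides: that is either member's reaction energy; structures are not part of the comparison: reactants and products are those optimised at B3LYP-D3(BJ)/def2-SVP for both levels; lower means further towards the negative; at 1.0 kcal/mol or less apart, two reaction energies are too close to call; only the level changes; the reaction energies stay electronic and in the gas phase. Taken at B3LYP-D3(BJ)/def2-SVP, the reaction energy is -70.5 kcal/mol in the hydrogen member's case and -72.1 kcal/mol in the methyl member's; the methyl member's reaction energy is the lower of the two, by 1.6 kcal/mol. At ωB97M-V/def2-TZVP the reaction energy of the hydrogen member is -76.2 kcal/mol and that of the methyl member -78.1 kcal/mol; the methyl member's reaction energy is the lower of the two, by 1.9 kcal/mol. The methyl member's reaction energy less the hydrogen member's equals the energy of an exchange on paper, in which the methyl member's reaction runs forwards and the hydrogen member's backwards. Putting ωB97M-V/def2-TZVP in place of B3LYP-D3(BJ)/def2-SVP shifts the hydrogen member's reaction energy by -5.7 kcal/mol and the methyl member's by -6.0 kcal/mol; the difference between the two changes by 0.3 kcal/mol, from -1.6 kcal/mol to -1.9 kcal/mol. For 328 counted pairs from 315 reactions of the class, one reaction energy shifts by 6.4 kcal/mol and a pair's difference by 0.5 kcal/mol (median sizes); in eight pairs out of ten the difference changes by 1.1 kcal/mol at most; 225 pairs can be ranked at B3LYP-D3(BJ)/def2-SVP, and at ωB97M-V/def2-TZVP the ranking is unchanged in 201, reversed in none and lost, as too close, in 24; this pair was itself counted for the class. In the case of one more pair from this class, the difference at B3LYP-D3(BJ)/def2-SVP is kept as the estimate at ωB97M-V/def2-TZVP, with 1.1 kcal/mol either way covering eight cases out of ten; the ranking is kept in 201 of 225 ranked pairs; for a single reaction energy the median shift is 6.4 kcal/mol: at least twice a difference's 0.5 kcal/mol; whether either level is right in itself, these counts do not say. This pair's own difference changes by 0.3 kcal/mol between the two settings, within the rule's 1.1 kcal/mol; the ranking is the same both times: the methyl member lies lower at B3LYP-D3(BJ)/def2-SVP and at ωB97M-V/def2-TZVP.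

How often such an estimate holds was counted on some computed cases of the class; for further cases it may hold less often.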